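The question is which two rearrangements are open to the reactant `C[C:8](C)=[C:3]([NH2:7])[C:2](=O)[CH2:6]N`, how high the barrier of each one is, and what goes with the difference between them.

As drawn, C8 carries two methyl groups and is double-bonded to C3. C3 carries the amino group N7 and the carbonyl carbon C2. C2 carries the carbonyl oxygen and the methylene carbon C6, and C6 carries a second amino group.

Channel 1 is `C[C:8](C)=[C:3]([C:2](=O)CN)[NH2:7]>>C[C:8](C)([C:2](=O)CN)[C-:3]=[NH2+:7]`. Here C2-C8 forms and C2-C3 breaks, C3-C8 drops to a single bond, and C3-N7 rises to a double bond. The product is drawn with formal charges, a negative one on C3 and a positive one on N7. At the transition state of this channel three of the four labelled atoms form a ring, and a bond that changes lies outside it.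

Channel 2 is `C[C:8](C)=[C:3](N)[C:2](=O)[CH2:6]N>>C[C:8](C)([C:3](N)=[C:2]=O)[CH2:6]N`. Here C6-C8 forms and C6-C2 breaks, C3-C8 drops to a single bond, and C2-C3 rises to a double bond. In the product C2 is doubly bonded to both C3 and the oxygen. At the transition state of this channel the reacting atoms form a ring of four atoms.

Both products have C8 bonded to a new carbon partner, and C3-C8 drops to a single bond in both. The channels differ in the atom that changes partners: C2 in channel 1, C6 in channel 2.

The forecaster reasoned that the carbonyl carbon C2 could bridge the two alkene carbons with its pi system. It reasoned, mistakenly, that the electrons left on C3 would spread onto the amino nitrogen, which in fact donates its lone pair to C3; it also reasoned that amino substitution would stabilise the product strongly. The forecaster thought that a saturated carbon such as C6 would have no pi system to share in such bridging. It argued that this shift would demand a transition state poor in electrons. It judged, mistakenly, that nothing on C6 would help, though the amino group there can stabilise an electron-poor carbon; it also judged that C2 would have to rehybridise to a linear geometry. The forecaster expected that channel 1 would have the lower barrier, and it guessed how wide the gap would be.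

Now the energies: barriers are counted from the reactant as the data set optimised it on its own; unless something else is named they are given in electronic energy, in the gas phase, at B3LYP-D3/TZVP. The energies are the RGD1 data set's own, at B3LYP-D3/TZVP; the set assigned each saddle point to its reaction with a trained classifier and reports no path followed from any of them at a DFT level; bond orders and charges are ours, at B3LYP-D3(BJ)/def2-SVP on the data set's geometries.

The blind forecast that channel 1 would have the lower barrier holds: the barrier in electronic energy at B3LYP-D3/TZVP in the gas phase (above the reactant as the data set optimised it on its own) on channel 1, 59.0 kcal/mol, is lower than that on channel 2, 75.0 kcal/mol. In the calculation, channel 1 has the lower barrier of the two channels told here, and the barrier in electronic energy at B3LYP-D3/TZVP in the gas phase (above the reactant as the data set optimised it on its own) of channel 2 lies 16.0 kcal/mol above that of channel 1. On the size of that difference: the blind forecast of 15.0 kcal/mol for the gap by which channel 1 would lie below the other, both barriers taken in electronic energy at B3LYP-D3/TZVP in the gas phase (above the reactant as the data set optimised it on its own), came out 1.0 kcal/mol too small, which counts as a hit.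

For the two products, the reaction energy in electronic energy at B3LYP-D3/TZVP in the gas phase (between the molecules of the two sides, each as the data set optimised it on its own) on channel 2, 14.7 kcal/mol, is lower than that on channel 1, 35.6 kcal/mol.

What sets the two transition states apart comes next, beginning with their geometry. By bond order is meant the Wiberg bond order in the IAO basis, by charge the IAO charge, at B3LYP-D3(BJ)/def2-SVP on the data set's geometries. In the ring of three atoms the optimised structure has lengths of 1.81 Å for C2-C8 and 1.84 Å for C2-C3 at the transition state of channel 1. In the ring of four atoms, C6-C2 at the transition state of channel 2, 2.22 Å, is shorter than C6-C8, 2.41 Å. The transition state is central in both channels.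

The charges come last. For the atom that changes partners in each channel, the calculation has C2 with a charge of 0.33 e at the transition state of channel 1, beside C6 with a charge of -0.23 e at the transition state of channel 2. On C8, common to both channels, the charge on C8 at the transition state of channel 1, 0.02 e, is more negative than that at the transition state of channel 2, 0.08 e.

Does the charge on C8 at the transition state go along with the barrier here?

In this pair the lower barrier in electronic energy at B3LYP-D3/TZVP in the gas phase goes with the less positive charge on C8 at the transition state.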